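The bonds that have to break in `CC(C)[C:2]1=[C:9](Cl)[CH2:8][S:7](=O)(=O)[CH2:6]1>>CC(C)[C:2]([C:9](Cl)=[CH2:8])=[CH2:6].O=[S:7]=O` are C8-S7 and C6-S7. The step drawn here, read from left to right, is a cheletropic loss of sulfur dioxide from a 3-sulfolene to a diene. The reactant `CC(C)[C:2]1=[C:9](Cl)[CH2:8][S:7](=O)(=O)[CH2:6]1` is a neutral five-membered ring of four carbon atoms and one sulfur atom. In it, S7 is bonded to the methylene carbons C8 and C6, C8 is attached to C9, C6 is attached to C2, and C9 and C2 share the carbon-carbon double bond of the ring. S7 also carries two oxygen atoms, each by a double bond. C9 bears a chlorine atom, and C2 bears an isopropyl group. The product side consists of two separate neutral molecules. One is sulfur dioxide, `O=[S:7]=O`, which contains S7 and its two oxygen atoms. The other is the open-chain diene `[CH2:8]=[C:9](Cl)[C:2](=[CH2:6])C(C)C`, in which C8, C9, C2 and C6 stand in a row, with C8 and C6 as the two methylene ends. C8-C9 rises to a double bond, C2-C6 rises to a double bond, and C9-C2 drops to a single bond. No pair of atoms that is apart in the reactant is bonded in the products. A reaction energy is the difference between the separate, relaxed molecules of the two sides; the two levels differ in how the energy is computed, not in the structures: the geometries are those of B3LYP-D3(BJ)/def2-SVP; electronic energies in the gas phase are used throughout. From B3LYP/def2-SVP to B3LYP-D3(BJ)/def2-SVP this step's reaction energy goes from 4.1 kcal/mol to 10.5 kcal/mol; that is a shift of +6.4 kcal/mol. In this class, with 493 steps counted, the median shift is +7.6 kcal/mol, with eight of ten between +6.3 kcal/mol and +10.1 kcal/mol; among those counted, this step lies inside that span. For a further step of this class, add 7.6 kcal/mol to its reaction energy at B3LYP/def2-SVP to estimate the one at B3LYP-D3(BJ)/def2-SVP, give or take 2.5 kcal/mol (how far that span reaches from its median); what the margin covers is the shift's spread among the counted steps, not the error of either level. On this step: 4.1 kcal/mol plus 7.6 kcal/mol gives 11.7 kcal/mol, against 10.5 kcal/mol at B3LYP-D3(BJ)/def2-SVP, 1.2 kcal/mol away, inside the margin. The def2-SVP basis is too small for the bonds of oxidised sulfur. On the same geometries the more reliable ωB97M-V/def2-TZVP gives this step a reaction energy of +19.5 kcal/mol.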